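`O=C(CCc1cccnc1)N1CCC(NC(=O)[C@H:7](c2ccccc2)[CH:8]2[CH2:3][CH2:9][C:5]([CH3:2])([CH3:4])[CH2:1][CH2:6]2)CC1`

Start at the pyridine ring at the far end of this drawing. A chain of carbons leads you from it to an amide carbonyl, whose nitrogen sits in a piperidine ring. Across that ring, another amide nitrogen takes you through its carbonyl to C7, which carries a phenyl ring and joins C8. Here you reach the moving part, the ring C5-C1-C6-C8-C3-C9, with the methyl groups C2 and C4 both on C5. The motion is a cyclohexane ring leaving its chair. Which way do the groups point? C4 on C5 is axial, C2 on C5 is equatorial and C7 on C8 is equatorial in the starting chair. The path starts from this chair, which need not be the lower one. The neural network potential OrbMol v2 yielded coordinates and energies. Where does the ring go? A chair lies at the start and a twist-boat at the end.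

The forecaster began from the usual cost of taking a plain saturated carbocycle out of its chair, with eclipsed ring bonds paying for both the crest and the twist-boat. The arm on C8 was judged to keep pointing outward, adding little beyond a few lost or rearranged contacts between the phenyl ring and the ring hydrogens. At C5 the forecaster saw opposing influences, for axial C4 met axial hydrogens on C6 and C3 in the chair, and twisting would partly relieve those contacts. Flattening torsions around a quaternary centre would cost extra, however, as the methyl groups eclipsed neighbouring hydrogens. The path was therefore pictured with its flattened segment on the side bonds, away from C5, lifting the crest only slightly. In the end the forecaster placed the crest near the normal value or a little above it, and the twist-boat near the parent value, with relief and lost contacts almost cancelling.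

What did the calculation find? Barriers count from the starting minimum, in gas-phase electronic energy, except where stated. The ring pays a barrier of 11.7 kcal/mol in electronic energy to reach the saddle point. A single starting conformer stands behind the barrier. That crossing carries a free energy barrier of 12.2 kcal/mol at 298 K (Grimme's treatment of low modes). From the far side, the twist-boat faces 6.1 kcal/mol in electronic energy for the reverse step. The step ends 5.6 kcal/mol above its start in electronic energy. In free energy at 298 K, the end minus the start is 5.7 kcal/mol. The ring's puckering amplitude moves from 0.56 Å through 0.55 Å at the transition state to 0.77 Å. The potential aims to copy ωB97M-V in def2-TZVPD.

How did the forecast fare? The guess of 10.8 kcal/mol for the barrier in electronic energy ended up 0.9 kcal/mol too low. The guess of 5.6 kcal/mol for end minus start in electronic energy met the computed value. What lies outside this path? Other ways out of this chair, and the other chair, were not computed.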